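Can you take me through the bonds of this step, atom by atom: `[CH2:7]=[S+:2][O-:3].C[C:8]#[C:6]c1ccccn1>>C[C:8]1=[C:6](c2ccccn2)[O:3][S:2][CH2:7]1`?

As drawn, from left to right, this step is a 1,3-dipolar cycloaddition of a sulfine (a thiocarbonyl oxide) to an alkyne.

Two bonds have to be made, C7-C8 and O3-C6, and neither has a counterpart on the left-hand side. No atom parts from a partner in the drawing. Two of the drawn links do change their multiplicity: C7-S2 drops to a single bond, and C8-C6 is a triple bond on the left and a double bond on the right.

Take the left-hand molecules in turn. The sulfine is a chain of three heavy atoms. C7 is a methylene end, doubly bonded to S2; S2 carries a positive formal charge and is singly bonded to O3, which carries a negative formal charge. In the alkyne, C8 and C6 are the two triple-bonded carbons. A methyl group sits on C8. On C6 sits a pyridine ring, joined through the ring carbon next to its nitrogen.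

The right-hand side is one molecule with no formal charges: a five-membered ring that runs from O3 to S2, C7, C8 and C6, and closes back on O3. In this ring, S2 has two single bonds, one to O3 and one to C7.

A reaction energy is the difference between the separate, relaxed molecules of the two sides; the energies are electronic, in the gas phase; the geometries come from B3LYP-D3(BJ)/def2-SVP and stay the same at both levels.

For this step the calculation gives a reaction energy of -58.4 kcal/mol at B3LYP/def2-SVP and of -65.6 kcal/mol at B3LYP-D3(BJ)/def2-SVP; that is a shift of -7.2 kcal/mol.

Among the 679 steps counted for this class, the shift has a median of -8.7 kcal/mol, eight of ten from -10.6 kcal/mol to -6.5 kcal/mol; this step, one of those counted, lies inside that span.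

On a further step of the class, its reaction energy at B3LYP/def2-SVP less 8.7 kcal/mol stands for the one at B3LYP-D3(BJ)/def2-SVP, give or take 2.2 kcal/mol (how far that span reaches from its median); that margin is on the change of level alone.

On this step: -58.4 kcal/mol less 8.7 kcal/mol gives -67.1 kcal/mol; at B3LYP-D3(BJ)/def2-SVP the calculation gives -65.6 kcal/mol, 1.5 kcal/mol away, inside the margin. Oxidised sulfur needs a larger basis than def2-SVP. With the geometries unchanged, a better level, ωB97M-V/def2-TZVP, gives this step a reaction energy of -51.7 kcal/mol.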